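A: The forecaster saw the structures, the bonds that change, the level, the medium and what was asked. It saw no number of the calculation: no energy, no length, no bond order.

B: Then show me the structures it saw.

A: The step as drawn is `O=[S@:5]1[CH2:2][CH:9]=[CH:7][C@@H:4](c2cccc(Cl)c2)[O:1]1>>O=[S:5]=[O:1].Clc1cccc(/[CH:4]=[CH:7]\[CH:9]=[CH2:2])c1`. As drawn, from left to right, this step is a retro-hetero-Diels-Alder loss of sulfur dioxide from a sultine to a diene.

B: Read the ring for me, atom by atom.

A: It has six members: S5, C2, C9, C7, C4 and O1, and O1 is joined back to S5. S5 also carries a second oxygen, doubly bonded and outside the ring. C2 is a methylene end, C4 bears the chloroaryl ring, and C9-C7 is the double bond of the ring.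

B: What has to happen to reach the right-hand side?

A: C2-S5 breaks and C4-O1 breaks. C9-C7 drops to a single bond, while C2-C9 and C7-C4 each rise to a double bond. O1-S5 rises to a double bond as well, so S5 leaves with both oxygens as sulfur dioxide, and the four carbons stay behind as the diene with the aryl ring at its C4 end.

B: What did the forecaster make of the two breaking bonds?

A: The forecaster reasoned that C2-S5 would start as the longer bond. It expected that bond to stay the longer of the two at the transition state. The forecaster reasoned that the chloroaryl ring could spread a partial positive charge as C4-O1 stretched.

B: And the look of the transition state, and the height of the climb?

A: The forecaster pictured moderate stretching of both bonds, and it expected a transition state near the middle of the path. The forecaster assumed the ring would shed sulfur dioxide readily, and it judged the height of the barrier from that.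

B: On to the calculation, then. Take the carbon-sulfur bond.

A: The optimised structures have C2-S5 measuring 1.88 Å at the reactant end of the path and C2-S5 measuring 2.26 Å at the transition state. The forecast of 2.35 Å for C2-S5 is 0.09 Å longer than the calculated value and counts as a hit.

B: And the bond at the aryl-bearing carbon?

A: Here the path runs through C4-O1 measuring 1.45 Å at the reactant end of the path and C4-O1 measuring 1.99 Å at the transition state. The forecast of 2.05 Å for C4-O1 is 0.06 Å longer than the calculated value and counts as a hit.

B: Now the saddle point itself. How does the path get there?

A: For what comes next, the charges are IAO charges and the bond orders are of Wiberg's kind, in the IAO basis, at B3LYP-D3(BJ)/def2-SVP. Along the path the bonds change in one stage. The saddle point carries a C2-S5 bond order of 0.44 at the transition state and a C4-O1 bond order of 0.37. In the carbon chain the calculation has a C2-C9 bond order of 1.37, a C7-C4 bond order of 1.33 and a C9-C7 bond order of 1.49, and the sulfur end shows an O1-S5 bond order of 1.10.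

B: How far along is that, bond by bond?

A: C2-S5 has covered 50% of the way to its product bond order, and C4-O1 has covered 60% of the way to its product bond order. On average the two breaking bonds stand at 55% of their change in bond order. The blind forecast that the transition state would be central holds: the transition state is central.

B: That leaves the energies.

A: One convention covers them: unless something else is named, an energy here is a free energy (low modes after Grimme, 1 M) at ωB97M-V/def2-TZVP on geometries from B3LYP-D3(BJ)/def2-SVP in the gas phase, and a barrier is counted from the reactant at its lowest located minimum. The path computed for this step runs through the exo saddle point. The balance of the step is a reaction energy in free energy (low modes after Grimme, 1 M) between the separate, relaxed molecules of the two sides at ωB97M-V/def2-TZVP//B3LYP-D3(BJ)/def2-SVP in the gas phase that comes to -7.4 kcal/mol.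

B: And the climb?

A: The calculation arrives at a barrier in free energy (low modes after Grimme, 1 M) above the reactant at its lowest located minimum at ωB97M-V/def2-TZVP//B3LYP-D3(BJ)/def2-SVP in the gas phase that comes to 25.4 kcal/mol. The blind forecast of 24.0 kcal/mol for the barrier in free energy (low modes after Grimme, 1 M) above the reactant at its lowest located minimum at ωB97M-V/def2-TZVP//B3LYP-D3(BJ)/def2-SVP in the gas phase lies 1.4 kcal/mol under the calculated value and counts as a hit.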